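What sits on the reacting atoms in `c1ccccc1-c1n[c:2](c(s1)CCc1ccccc1)[O-:7].[CH3:1][Cl:9]>>c1ccc(-c2n[c:2](c(s2)CCc2ccccc2)[O:7][CH3:1])cc1.[Cl-:9]`? In the substrate, O7 carries the formal negative charge and is bonded to C2, a carbon of a five-membered ring made of sulfur, nitrogen and three carbons. C2 has the ring nitrogen on one side. On its other side is a ring carbon bearing a two-carbon chain that ends in a phenyl group. In the chloromethane, C1 carries three hydrogens and Cl9.

Which bonds change? O7-C1 forms and C1-Cl9 breaks, and chloride appears among the products. In kind, the step is an SN2 attack on an alkyl halide by an aryloxide.

What would one expect from these structures? The forecaster reasoned that the charge on O7 would spread into the ring and make it a moderately weak nucleophile. It reasoned that this nucleophile would set the barrier. The forecaster argued that the climb should cost the binding energy of the two partners plus an intrinsic barrier. It reasoned that a stabilised anion would make the step only moderately exothermic. The forecaster expected a fairly central transition state for that step. The forecaster expected O7-C1 to stay long there compared with a finished ether bond, and it expected C1-Cl9 to be stretched.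

How long are the two bonds at the saddle point? The reactant side has C1-Cl9 of length 1.81 Å at the reactant end, and the product side has O7-C1 at 1.44 Å at the path's product end. The optimised saddle point between them has 2.01 Å for O7-C1 and 2.25 Å for C1-Cl9 in the transition structure. The guess of 1.96 Å for O7-C1 was 0.05 Å too short. The guess of 2.12 Å for C1-Cl9 was 0.13 Å too short.

What do the electrons say about these bonds? GFN2-xTB yielded both the charges and the Wiberg bond orders. The calculation shows O7-C1 with a bond order of 0.36 in the transition structure and C1-Cl9 with a bond order of 0.51. Beside them stands O7-C2 with a bond order of 1.31.

Which partner gives up charge? The substrate has given up charge at the saddle point, and the chloromethane has taken up charge at the transition state.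

How high does the barrier lie? Counting starts at the complex of both partners, with gas-phase electronic energy, unless said otherwise. OrbMol v2 (a neural network potential) produced the energies and structures. The climb comes out as a barrier of 14.3 kcal/mol. The blind guess of 16.0 kcal/mol for the barrier was 1.7 kcal/mol too high. The barrier rests on a single starting conformer. The potential aims to copy ωB97M-V/def2-TZVPD.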